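Notes to self, one step: `COC(=O)C[N+:8](=[CH2:9])[O-:4].FC(F)(F)C[C:1]#[CH:2]>>COC(=O)C[N:8]1[CH2:9][CH:2]=[C:1](CC(F)(F)F)[O:4]1`. Read the drawing first. C9 is a bare methylene end, double-bonded to N8, and N8 has the formal positive charge while O4 has the formal negative one. The ester group sits one methylene away from N8, so it stands on no reacting atom. On the other molecule, C2-C1 is drawn as a triple bond. C2 bears one hydrogen, and C1 bears the trifluoroethyl group.

As drawn, from left to right, this step is a 1,3-dipolar cycloaddition of a nitrone to an alkyne.

Partner A is `[CH2:9]=[N+:8]([O-:4])CC(=O)OC`, which bears O4, N8 and C9, and partner B is `[CH:2]#[C:1]CC(F)(F)F`, which bears C1 and C2. Drawn out, the product is `COC(=O)C[N:8]1[CH2:9][CH:2]=[C:1](CC(F)(F)F)[O:4]1`, with a five-membered ring. Two bonds form: C9-C2 and O4-C1. In the drawing, C9-N8 drops to a single bond and C2-C1 ends up as a double bond.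

A note on terms: by bond order is meant the Wiberg bond order in the IAO basis, by charge the IAO charge, at B3LYP-D3(BJ)/def2-SVP.

What would one expect from the structures alone? The forecaster judged the pull of the trifluoroethyl group to be only a weak activation of the alkyne. It expected the small reactive methylene nitrone to keep the barrier from being very high. The forecaster assumed that the carbon-carbon bond would be further along in bond order than the carbon-oxygen bond. It reasoned that the carbon-carbon bond should be the stronger one, with the better-matched orbitals at the terminal carbon. The forecaster concluded that the carbon-oxygen distance at the transition state would be the longer of the two.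

Now the saddle point. How long are the forming bonds there? The optimised structure has C9-C2 at 2.19 Å and O4-C1 at 2.17 Å at the transition state. Its vibrations include a single imaginary frequency of 412i cm-1. The product end of the path has a C9-C2 distance of 1.51 Å at the product end of the path and an O4-C1 distance of 1.37 Å. The blind forecast of 2.20 Å for C9-C2 at the transition state is 0.01 Å longer than the calculated value and counts as a hit. For the carbon-oxygen contact, the forecast of 2.30 Å for O4-C1 is 0.13 Å longer than the calculated value and counts as a hit.

How far have the bonds come? The calculation has a C9-C2 bond order of 0.34 and an O4-C1 bond order of 0.27. C9-C2 has made 33% of its change in bond order, and O4-C1 has made 26% of its change in bond order. On that comparison, the blind forecast that C9-C2 would be further along than O4-C1 at the transition state has the numbers leaning in its favour: they put C9-C2 ahead, though not by enough on every measure for a firm call. The bonds inside the two partners stand at a C9-N8 bond order of 1.40 at the transition state, a C2-C1 bond order of 2.52 and an N8-O4 bond order of 1.24.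

Where on the path does this put the saddle point? The two forming bonds have made 30% of their change in bond order on average. The transition state is early, and the path runs in one stage.

Which partner gives electrons? The frontier orbitals offer a gap of 6.8 eV from the HOMO of partner A to the LUMO of partner B at B3LYP-D3(BJ)/def2-SVP and a gap of 7.0 eV from the HOMO of partner B to the LUMO of partner A at B3LYP-D3(BJ)/def2-SVP.

Energies next. The setting, unless another is named: electronic energy, ωB97M-V/def2-TZVP//B3LYP-D3(BJ)/def2-SVP, the gas phase, with a barrier measured from the complex of the two partners. What does it cost to bend each partner into shape? The electronic distortion energy of partner A at B3LYP-D3(BJ)/def2-SVP in the gas phase, 13.1 kcal/mol, is larger than that of partner B, 8.6 kcal/mol. Against that stands an electronic interaction energy of -20.4 kcal/mol between the two distorted partners at the transition state at B3LYP-D3(BJ)/def2-SVP in the gas phase.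

How high is the climb? The calculation arrives at a barrier of 15.2 kcal/mol at ωB97M-V/def2-TZVP//B3LYP-D3(BJ)/def2-SVP in the gas phase, in electronic energy, above the complex of the two partners. The blind forecast of 17.0 kcal/mol for the barrier in electronic energy above the complex of the two partners at ωB97M-V/def2-TZVP//B3LYP-D3(BJ)/def2-SVP in the gas phase lies 1.8 kcal/mol over the calculated value and counts as a hit. The step ends with a reaction energy of -48.5 kcal/mol at ωB97M-V/def2-TZVP//B3LYP-D3(BJ)/def2-SVP in the gas phase, in electronic energy, between the minima at the two ends of the path.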